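What has to be made and broken in `C[B:4](C)[O:1][C:7](CC#N)=[CH2:9].C[CH:2]=[O:6]>>C[B:4](C)[O:6][C@@H:2](C)[CH2:9][C:7](CC#N)=[O:1]`?

Start with the drawn bonds: C9-C2 and B4-O6 form, and O1-B4 breaks. The step drawn here, read from left to right, is an aldol addition of a boron enolate to an aldehyde over a ring of six in which boron passes from the enolate's oxygen to the aldehyde's.

On the left stand two molecules. The enolate is `[CH2:9]=[C:7](CC#N)[O:1][B:4](C)C`: B4 bears two methyl groups and is bonded to O1, and O1 sits on C7. C7 is double-bonded to the methylene end C9 and also carries a cyanomethyl group. The aldehyde is `C[CH:2]=[O:6]`, with C2 double-bonded to O6 and bearing a methyl group and one hydrogen.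

On the right stands a single molecule, `C[B:4](C)[O:6][C@@H:2](C)[CH2:9][C:7](=[O:1])CC#N`. C7-O1 rises to a double bond, which makes C7 a ketone carbon. C9-C7 drops to a single bond, and C9 is now a methylene group between C7 and C2. O6-C2 drops to a single bond as well. C2 carries four different partners, namely O6, C9, a methyl group and a hydrogen, and the product is drawn with one configuration at this new stereocentre. O6 is the oxygen bonded to the dimethylboryl group on this side.

Both levels are run on one set of geometries, from B3LYP-D3(BJ)/def2-SVP; by reaction energy is meant the difference between the separate, relaxed molecules of the two sides; all energies are electronic energies in the gas phase. For this step the calculation gives a reaction energy of -29.3 kcal/mol at M06-2X/def2-TZVP and of -29.5 kcal/mol at ωB97M-V/def2-TZVP: the reaction energy shifts by -0.2 kcal/mol. In this class, with 54 steps counted, the same change of level shifts the reaction energy by -0.7 kcal/mol in the median, by -1.0 kcal/mol to -0.2 kcal/mol in eight of ten; this step, one of those counted, lies at the upper end of that span. For a further step in this class, take 0.7 kcal/mol off the value at M06-2X/def2-TZVP, and the result estimates its reaction energy at ωB97M-V/def2-TZVP, with a margin of 0.5 kcal/mol, that span's farthest reach from its median; such a margin covers the move from one level to the other and says nothing of the error left at the second. On this step: -29.3 kcal/mol less 0.7 kcal/mol gives -30.0 kcal/mol; the value computed at ωB97M-V/def2-TZVP is -29.5 kcal/mol; the difference, 0.5 kcal/mol, is inside the margin.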